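The forecaster thought the chain of three nitrogens with its anionic end was the place to start. The reaction as drawn is `C/[N:7]=[N+:4](\C)[N-:6]c1ccccc1Cl.C[C:1]#[CH:5]>>C[N:7]1[N:4](C)[N:6](c2ccccc2Cl)[CH:5]=[C:1]1C`. The step drawn here, read from left to right, is a 1,3-dipolar cycloaddition of an azimine to an alkyne. Partner A is `C/[N:7]=[N+:4](\C)[N-:6]c1ccccc1Cl`, which bears N4, N6 and N7, and partner B is `[CH:5]#[C:1]C`, which bears C1 and C5.

What do the structures show? In partner A, N7 carries a methyl group and is doubly bonded to N4. N4 carries the second methyl group and a formal positive charge. N6 carries the formal negative charge and the chlorophenyl ring, with its chlorine ortho to the nitrogen. In partner B, C1 carries a methyl group and C5 carries the terminal hydrogen. Two bonds form, N7-C1 and N6-C5, and they close a ring of five atoms: N7, N4, N6, C5 and C1. C1-C5 is drawn triple on the left and double on the right, and N7-N4 is drawn double on the left and single on the right.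

What should the two new contacts look like? From the structures one would expect N6 to be the more nucleophilic end and to reach for the terminal carbon C5. The forecaster reasoned that the chloroaryl group should slow that approach slightly and that the methyl group on C1 should hinder N7. The forecaster expected N6-C5 to be fairly well advanced and N7-C1 to be clearly longer.

What should the transition state look like overall? The forecaster judged it to be central since bond formation would be under way but incomplete.

How high should the climb be? The forecaster reasoned that the high-lying filled orbital of partner A should help the attack on the triple bond. It expected a further contribution from lost entropy between the complex and the cyclic transition state. The forecaster concluded with a figure for the free-energy barrier above the complex.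

The calculation locates a saddle point with a single imaginary frequency of 439i cm-1. On the side of the methylated terminal nitrogen, the optimised structure has N7-C1 at 2.11 Å at the transition state. The forecast of 2.35 Å for N7-C1 came out 0.24 Å too long. On the aryl side, the same structure has N6-C5 at 2.17 Å. The forecast of 2.15 Å for N6-C5 came out 0.02 Å too short, which counts as a hit. The ring then closes, with N7-C1 at 1.41 Å at the product end of the path and N6-C5 at 1.45 Å.

Now the look of the transition state. Bond orders are Wiberg bond orders in the IAO basis and charges are IAO charges, at B3LYP-D3(BJ)/def2-SVP. The structure carries an N7-C1 bond order of 0.36 at the transition state and an N6-C5 bond order of 0.33. On average the two forming bonds stand at 33% of their change in bond order. The blind forecast that the transition state would be central does not hold: the transition state is early. Among the bonds already drawn in the partners, the calculation has an N7-N4 bond order of 1.28 at the transition state, an N4-N6 bond order of 1.26 and a C1-C5 bond order of 2.45.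

What of the course of the path? The path runs in one stage, and along the path N7-C1 and N6-C5 change together.

Now the energies. Energies are given in free energy (harmonic, 1 atm) at ωB97M-V/def2-TZVP//B3LYP-D3(BJ)/def2-SVP in the gas phase, unless something else is named, and a barrier is counted from the complex of the two partners. The step as a whole carries a reaction energy in free energy (harmonic, 1 atm) between the minima at the two ends of the path at ωB97M-V/def2-TZVP//B3LYP-D3(BJ)/def2-SVP in the gas phase that comes to -38.7 kcal/mol.

The cost of reaching the saddle point comes next. The electronic distortion energy of partner A at B3LYP-D3(BJ)/def2-SVP in the gas phase, 16.3 kcal/mol, is larger than that of partner B, 11.8 kcal/mol. Against that cost stands an electronic interaction energy of -15.4 kcal/mol between the two distorted partners at the transition state at B3LYP-D3(BJ)/def2-SVP in the gas phase.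

How high is the climb from the complex? Keeping the structures of the saddle point and of the minima on both sides as B3LYP-D3(BJ)/def2-SVP gave them, the barrier in free energy (harmonic, 1 atm) above the complex of the two partners in the gas phase is 23.3 kcal/mol at B3LYP-D3(BJ)/def2-SVP, 22.2 kcal/mol at B3LYP-D3(BJ)/6-31G(d), 23.2 kcal/mol at M06-2X/6-31G(d), 26.9 kcal/mol at ωB97X-D/6-311+G(d,p) and 25.2 kcal/mol at ωB97M-V/def2-TZVP. The blind forecast of 22.0 kcal/mol for the barrier in free energy (harmonic, 1 atm) above the complex of the two partners at ωB97M-V/def2-TZVP//B3LYP-D3(BJ)/def2-SVP in the gas phase came out 3.2 kcal/mol too low.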